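Both members are open-chain α,β-unsaturated carbonyl compounds with the same skeleton, and both close to a four-membered ring holding one oxygen atom. The amino member is `C/[CH:9]=[C:4](\C)[C:3](N)=[O:6]>>C[C@@H:9]1[O:6][C:3](N)=[C:4]1C`, the methyl member `C[C:3](=[O:6])/[C:4](C)=[CH:9]/C>>C[C:3]1=[C:4](C)[C@H:9](C)[O:6]1`. In each reactant the carbonyl carbon C3 carries O6 by a double bond and is joined by a single bond to C4. C4 bears a methyl group and is doubly bonded to C9, which bears a hydrogen atom and a methyl group of its own. Between reactant and product C9-O6 forms. C4-C9 drops to a single bond, C3-C4 rises to a double bond, and C3-O6 drops to a single bond. The reacting atoms at the saddle point form a ring of four atoms. The one group that varies stands on C3, an atom whose two reacting bonds both change their order: an amino group in one reactant, a methyl group in the other. C3 is bonded directly to O6, the atom that receives the new bond, and it has no bond to C9 in either drawn structure.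

From the structures the forecaster reasoned that the nitrogen lone pair conjugates with the carbonyl group and stabilises the amino reactant. In the product the same nitrogen would share one alkene carbon with the ring oxygen, and the forecaster judged that two donors competing there would return only part of that stabilisation. The forecaster concluded that the amino member should give up this stabilisation on closing the ring, and that the transition state should feel the loss. It reasoned that the added electron density on O6 might assist the new bond, but it thought that the alkyl group on C9 would offer nothing to exploit. The methyl group was thought to have no such conjugation to give up, so the forecaster expected the methyl member to have the lower barrier, by a gap of a few units.

For the energies, what follows is electronic energy at B3LYP-D3/TZVP in the gas phase wherever nothing else is named, with each barrier counted from the reactant as the data set optimised it on its own. The energies are the RGD1 data set's own, at B3LYP-D3/TZVP; the set assigned each saddle point to its reaction with a trained classifier and reports no path followed from any of them at a DFT level; bond orders and charges are ours, at B3LYP-D3(BJ)/def2-SVP on the data set's geometries. On the ranking of the two barriers, the blind forecast that the methyl member would have the lower barrier holds: the barrier in electronic energy at B3LYP-D3/TZVP in the gas phase (above the reactant as the data set optimised it on its own) for the amino member, 55.9 kcal/mol, is higher than that for the methyl member, 50.2 kcal/mol. Set side by side, the barrier in electronic energy at B3LYP-D3/TZVP in the gas phase (above the reactant as the data set optimised it on its own) of the amino member lies 5.7 kcal/mol above that of the methyl member. The blind forecast of 4.0 kcal/mol for the gap by which the methyl member would lie below the other, both barriers taken in electronic energy at B3LYP-D3/TZVP in the gas phase (above the reactant as the data set optimised it on its own), came out 1.7 kcal/mol too small, which counts as a hit.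

The two saddle points come next, and for them by bond order is meant the Wiberg bond order in the IAO basis, by charge the IAO charge, at B3LYP-D3(BJ)/def2-SVP on the data set's geometries. The new bond is the one to ask about here, with the carbon atom that receives it: the two members are about the same in the share of its change in bond order that C9-O6 has made and the charge on C9, all at the transition state. O6 is the reacting atom bonded to the varied position, and the calculation finds that the charge on O6 at the transition state of the amino member, -0.49 e, is more negative than that at the transition state of the methyl member, -0.46 e. As to where each saddle point stands between its two sides, the transition state is central in both members. For the product side of the step, the reaction energy in electronic energy at B3LYP-D3/TZVP in the gas phase (between the molecules of the two sides, each as the data set optimised it on its own) for the methyl member, 27.1 kcal/mol, is lower than that for the amino member, 39.7 kcal/mol.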